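Notes to self. The bonds to make and break in `O=C(C(F)(F)F)[C@H:8]1[CH:11]=[CH:3][CH2:7][CH:1]=[CH:9]1>>O=C(C(F)(F)F)[c:8]1[cH:11][cH:3][cH:7][cH:1][cH:9]1.[H][H]`: H8-H7 forms, while H8-C8 and C7-H7 break. The step drawn here, read from left to right, is a loss of dihydrogen from a cyclohexa-1,4-diene to an arene.

Reading the reactant: the ring has six carbons, and C8 and C7 stand opposite each other, three bonds apart whichever way round I count. C8 carries H8 and the ketone carbon with its trifluoromethyl group. C7 carries H7 and a second hydrogen, and that second hydrogen stays put. The ketone side chain takes no part in the list of changing bonds. Around the ring, C8-C11, C8-C9, C3-C7 and C7-C1 gain double-bond character. C11-C3 and C1-C9 are drawn as double bonds in the reactant and end up as ring bonds of the arene.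

The saddle point and the minima on both sides were optimised at B3LYP-D3(BJ)/def2-SVP, in gas phase. Every other level here is a single point on those geometries. What does it cost to join H8 and H7 and release the arene? How far does that number differ from level to level? Convention for these notes: energies are given in electronic energy at B3LYP-D3(BJ)/def2-SVP in the gas phase, unless something else is named, and a barrier is counted from the reactant at its lowest located minimum.

Shifts go down before the barriers. Take the level whose name differs from the geometry's level in the basis set alone: in electronic energy in the gas phase, the change from B3LYP-D3(BJ)/def2-SVP to B3LYP-D3(BJ)/6-31G(d)//B3LYP-D3(BJ)/def2-SVP raises the barrier, counted from the reactant at its lowest located minimum, by 2.5 kcal/mol. Next comes the level that differs in both parts of its name: in electronic energy in the gas phase, the change from B3LYP-D3(BJ)/def2-SVP to M06-2X/def2-TZVP//B3LYP-D3(BJ)/def2-SVP raises the barrier, counted from the reactant at its lowest located minimum, by 4.7 kcal/mol.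

For the barriers themselves, taken in that same order of levels, the barrier in electronic energy above the reactant at its lowest located minimum in the gas phase, always with the saddle point and the minima on both sides as optimised at B3LYP-D3(BJ)/def2-SVP, comes to 43.8 kcal/mol at B3LYP-D3(BJ)/def2-SVP, 46.3 kcal/mol at B3LYP-D3(BJ)/6-31G(d) and 48.5 kcal/mol at M06-2X/def2-TZVP.

The two sides of the step still need their own entry, with the arene and dihydrogen as separate molecules. The calculation assigns the step a -6.9 kcal/mol reaction energy in electronic energy between the separate, relaxed molecules of the two sides at B3LYP-D3(BJ)/def2-SVP in the gas phase. The single point on the same geometries gives a -7.9 kcal/mol reaction energy in electronic energy between the separate, relaxed molecules of the two sides at B3LYP-D3(BJ)/6-31G(d)//B3LYP-D3(BJ)/def2-SVP in the gas phase. The last entry for this step is a -4.5 kcal/mol reaction energy in electronic energy between the separate, relaxed molecules of the two sides at M06-2X/def2-TZVP//B3LYP-D3(BJ)/def2-SVP in the gas phase.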